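`C[C:7](O)=[O:2].[H]/N=[CH:4]/[NH2:5]`

Four atoms make the ring where everything changes: C7, O2, C4 and N5. That is the ring of reacting atoms at the saddle point, and I keep it in view throughout.

I start with the two molecules. One is `C[C:7](O)=[O:2]`. Its C7 carries a methyl group, a hydroxyl group and the doubly bonded O2. The other is `[H]/N=[CH:4]/[NH2:5]`. Its C4 sits between an imine nitrogen and the amino nitrogen N5. The product is `[H]/N=[CH:4]/[O:2][C:7](C)(O)[NH2:5]`.

Now I read off the changes. C7-N5 forms. O2-C4 forms. N5-C4 breaks. C7-O2 drops to a single bond. In the product C7 has four single bonds: to the methyl group, the hydroxyl group, N5 and O2. The amino group has left C4 and now stands on C7. O2 bridges C7 and C4. The imine nitrogen keeps its double bond to C4 as drawn. All of this happens in the same step.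

I need an energy scale, so I fix the convention: what follows is electronic energy at B3LYP-D3(BJ)/def2-SVP in the gas phase wherever nothing else is named, with each barrier counted from the separated molecules.

How high is the saddle point above the two separated molecules? For the geometry's own level the calculation gives a barrier in electronic energy above the separated molecules at B3LYP-D3(BJ)/def2-SVP in the gas phase that comes to 51.0 kcal/mol.

Every other level is a single point on the same optimised structures. What does each give for this one barrier? I go by name. I begin with the nearest relative, the same level without its dispersion term. There I find a barrier in electronic energy above the separated molecules at B3LYP/def2-SVP//B3LYP-D3(BJ)/def2-SVP in the gas phase that comes to 56.0 kcal/mol. What does that term do by itself? Here, at B3LYP-D3(BJ)/def2-SVP, in electronic energy, the D3(BJ) dispersion term lowers the barrier, counted from the separated molecules, by 4.9 kcal/mol.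

Next name on my list. This one yields a barrier in electronic energy above the separated molecules at M06-2X/def2-TZVP//B3LYP-D3(BJ)/def2-SVP in the gas phase that comes to 50.6 kcal/mol. How does it stand against the geometry's own level? I note that set against B3LYP-D3(BJ)/def2-SVP, M06-2X/def2-TZVP//B3LYP-D3(BJ)/def2-SVP moves the barrier, counted from the separated molecules, by 0.4 kcal/mol, which counts as about the same, both in electronic energy in the gas phase.

One name is left. It returns a barrier in electronic energy above the separated molecules at ωB97M-V/def2-TZVP//B3LYP-D3(BJ)/def2-SVP in the gas phase that comes to 50.7 kcal/mol. The same question again, and set against B3LYP-D3(BJ)/def2-SVP, ωB97M-V/def2-TZVP//B3LYP-D3(BJ)/def2-SVP moves the barrier, counted from the separated molecules, by 0.3 kcal/mol, which counts as about the same, both in electronic energy in the gas phase.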